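`CC[C:9](C(=[OH+])/[CH:1]=[CH:6]/Cl)=[CH2:3]`

The bonds at issue are C3-C6, C3-C9 and C1-C6, and their labels stand in the reaction `CC[C:9](C(=[OH+])/[CH:1]=[CH:6]/Cl)=[CH2:3]>>CC[C+:9]1C(O)=[CH:1][C@H:6](Cl)[CH2:3]1`. As drawn, from left to right, this step is a Nazarov cyclisation. The reactant, `[CH2:3]=[C:9](CC)C(=[OH+])/[CH:1]=[CH:6]/Cl`, is an open-chain cation with one formal positive charge, drawn on the oxygen. That oxygen bears one hydrogen and is double-bonded to an unlabelled carbon, the carbonyl carbon, which holds the two arms of the chain. One arm begins at C9, which carries an ethyl group and is double-bonded to the terminal methylene carbon C3. The other arm begins at C1, which bears one hydrogen and is double-bonded to C6. C6 bears one hydrogen and the chlorine atom. The two carbon-carbon double bonds therefore flank the carbonyl carbon, and the chain from C3 to C6 runs through C9, the carbonyl carbon and C1, five carbon atoms in all. The two ends of that chain, C3 and C6, are not bonded to each other in the reactant.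

The product, `CC[C+:9]1[CH2:3][C@@H:6](Cl)[CH:1]=C1O`, has a five-membered ring of carbon atoms and carries one formal positive charge as well. C3-C6 is the new bond, and it closes the ring. C3-C9 drops to a single bond, and C1-C6 drops to a single bond. No atom loses a neighbour in the drawing: every connection of the reactant is still there in the product, and C3-C6 is the only new one. Of the two atoms joined by the new bond, C3 bears two hydrogens and C6 bears one hydrogen and the chlorine atom. C3 is now a methylene group between C6 and C9. With four different neighbours, C6 is a stereocentre, and the product is drawn with one defined configuration there. C1 keeps its hydrogen and is now double-bonded to the former carbonyl carbon, which bears a neutral hydroxyl group. The positive charge is drawn on C9, which keeps its ethyl group and is bonded to C3 and to the hydroxyl-bearing carbon.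

A bond's progress is the share made of its change in Wiberg bond order from end to end of the path; the energies, electronic, in the gas phase, at B3LYP-D3(BJ)/def2-SVP, count from the minimum at the reactant end of the path. 15.3 kcal/mol up to the saddle point, -5.5 kcal/mol from end to end of the path. The saddle point in numbers: C3-C6 2.11 Å (bond order 0.43). The forming bond has come 42% of its way at the saddle point; the 134 steps of its class computed alike show a median of 40%, eight of ten between 33% and 50%: this step lies inside that span. Up to a reaction energy of -5.8 kcal/mol, their median, these steps make up the half with the lower reaction energies, with saddle points at a median of 36%; the other half at 46%: in this class the bonds have come less far at the saddle points of the steps with the lower reaction energies; this step is of the half with the higher reaction energies. Three classes, computed alike and ordered by their median reaction energies, each with that median and, behind it, the median of how far the bonds have come at its saddle points: 382 steps of the kind a 1,3-dipolar cycloaddition of a nitrile sulfide to an alkyne: -75.1 kcal/mol, 18%; 701 steps of the kind a 1,3-dipolar cycloaddition of a nitrile sulfide to an alkene: -34.9 kcal/mol, 27%; this step's own class, 134 steps: -5.8 kcal/mol, 40%. Eight of ten or more of the steps of this step's class keep within 10 points of its median; allow for as much on a next step of the class; less far the lower that next step's reaction energy. At the more reliable ωB97M-V/def2-TZVP the median reaction energy for the 1,3-dipolar cycloaddition of a nitrile sulfide to an alkyne would be about -83 kcal/mol in place of -75.1 kcal/mol. At ωB97M-V/def2-TZVP the median reaction energy for the 1,3-dipolar cycloaddition of a nitrile sulfide to an alkene would be about -45 kcal/mol in place of -34.9 kcal/mol.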